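I start from the drawing, `C[N:7]=[N+:1]=[N-:3].Clc1ccc(C[C:5]#[CH:6])cc1>>C[n:7]1[n:1][n:3][c:5](Cc2ccc(Cl)cc2)[cH:6]1`. I look at the reacting atoms one by one. N7 carries a methyl group and is bonded to N1. N1 is bonded to the end nitrogen, N3. The azide is drawn with a formal positive charge on N1 and a formal negative charge on N3. On the other partner, C5 and C6 are the two carbons of the triple bond. C6 is the end carbon and carries one hydrogen. C5 carries a methylene group, and that methylene carries a chlorophenyl ring.

Now the bonds. Two bonds form: N7-C6 and N3-C5. So a ring of five atoms closes, and C6 stands between N7 and C5 in it. The methyl group stays on N7 and the chlorobenzyl group stays on C5.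

The step drawn here, read from left to right, is a 1,3-dipolar cycloaddition of an azide to an alkyne.

What would one expect from these structures? The forecaster judged the chlorophenyl ring to be insulated from the reacting atoms by the methylene. It reasoned that the ring would act as a simple alkyl group. Such a group should raise the filled orbital of the alkyne and do little to lower the empty one. The gap to the azide should then stay that of an unactivated terminal alkyne. The forecaster expected a barrier typical of an uncatalysed addition of an alkyl azide to a simple alkyne. For the driving force, the forecaster reasoned that two pi bonds are traded for two new sigma bonds. It expected an aromatic ring to form and the reaction to run strongly downhill.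

I need a yardstick now. Energies are given in electronic energy at ωB97M-V/def2-TZVP//B3LYP-D3(BJ)/def2-SVP in the gas phase and a barrier is counted from the separated molecules, unless something else is named. The calculation puts the saddle point at a barrier of 20.0 kcal/mol in electronic energy above the separated molecules at ωB97M-V/def2-TZVP//B3LYP-D3(BJ)/def2-SVP in the gas phase. The blind forecast of 25.0 kcal/mol for the barrier in electronic energy above the separated molecules at ωB97M-V/def2-TZVP//B3LYP-D3(BJ)/def2-SVP in the gas phase came out 5.0 kcal/mol too high.

I keep the structures and change the method. With the saddle point and the minima on both sides kept as optimised at B3LYP-D3(BJ)/def2-SVP, the barrier in electronic energy above the separated molecules in the gas phase comes to 14.4 kcal/mol at B3LYP-D3(BJ)/def2-SVP, 18.2 kcal/mol at M06-2X/6-31G(d), 17.2 kcal/mol at PBE0-D3(BJ)/def2-TZVP, 18.3 kcal/mol at ωB97X-D/def2-SVP and 20.0 kcal/mol at ωB97M-V/def2-TZVP. I take the shifts one method at a time. In electronic energy in the gas phase, the change from B3LYP-D3(BJ)/def2-SVP to M06-2X/6-31G(d)//B3LYP-D3(BJ)/def2-SVP raises the barrier, counted from the separated molecules, by 3.8 kcal/mol. In electronic energy in the gas phase, the change from B3LYP-D3(BJ)/def2-SVP to PBE0-D3(BJ)/def2-TZVP//B3LYP-D3(BJ)/def2-SVP raises the barrier, counted from the separated molecules, by 2.8 kcal/mol. In electronic energy in the gas phase, the change from B3LYP-D3(BJ)/def2-SVP to ωB97X-D/def2-SVP//B3LYP-D3(BJ)/def2-SVP raises the barrier, counted from the separated molecules, by 3.9 kcal/mol.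

Now I follow the step to its end. The path closes with a reaction energy of -73.3 kcal/mol in electronic energy between the minima at the two ends of the path at ωB97M-V/def2-TZVP//B3LYP-D3(BJ)/def2-SVP in the gas phase. I also note a reaction energy of -71.6 kcal/mol in electronic energy between the minima at the two ends of the path at B3LYP-D3(BJ)/def2-SVP in the gas phase. The two sides show a reaction energy of -76.1 kcal/mol in electronic energy between the separate, relaxed molecules of the two sides at ωB97M-V/def2-TZVP//B3LYP-D3(BJ)/def2-SVP in the gas phase. On the driving force, the blind forecast of -63.0 kcal/mol for the reaction energy in electronic energy between the separate, relaxed molecules of the two sides at ωB97M-V/def2-TZVP//B3LYP-D3(BJ)/def2-SVP in the gas phase came out 13.1 kcal/mol too high.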